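The bonds that have to be made and broken carry their atom labels in `c1cncc([C:2]2=[CH:6][C@@H:7]3O[C@H:1]2[CH:4]=[CH:9]3)c1>>o1[cH:1][cH:4][cH:9][cH:7]1.c1cncc([C:2]#[CH:6])c1`. As drawn, from left to right, this step is a retro-Diels-Alder loss of an alkyne from a 7-oxanorbornadiene to a furan.

Two bonds break, C1-C2 and C7-C6, and both are single bonds of the reactant `[CH:9]1=[CH:4][C@@H:1]2O[C@H:7]1[CH:6]=[C:2]2c1cccnc1`. Three bridges span the two bridgeheads of this bicycle: one oxygen atom and two pairs of carbon atoms. The bridgeheads are C1 and C7, and each bears one hydrogen. The oxygen atom is bonded to both of them. One pair of carbons is C2 and C6, joined by a double bond, with C2 bonded to C1 and C6 bonded to C7. The other pair is C4 and C9, also joined by a double bond, with C4 bonded to C1 and C9 bonded to C7. The only substituent stands on C2: a pyridine ring, attached through the ring carbon meta to its nitrogen. C4, C6 and C9 each bear one hydrogen. The pyridine ring and both carbon-oxygen bonds lie outside the list of bonds that change.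

No bond forms between atoms that are unbonded in the reactant, so what is made here is bond order. C1-C4 rises to a double bond, C9-C7 rises to a double bond, and C4-C9 drops to a single bond. C6-C2 rises to a triple bond. The new ring system is the unsubstituted furan `[cH:9]1[cH:4][cH:1]o[cH:7]1`, in which the oxygen atom has C1 and C7 as its neighbours. The new triple bond belongs to the terminal alkyne `[CH:6]#[C:2]c1cccnc1`, which bears the pyridine ring on C2 and hydrogen on C6.

Both barriers count from the reactant at its lowest located minimum, at B3LYP-D3(BJ)/def2-SVP in the gas phase, with geometries and harmonic frequencies of that level; in this class one molecule passes through the saddle point. Vibrations keep half a quantum each even at absolute zero: the zero-point energy; its change on the way to the saddle point goes into the barrier. This reaction's barrier: 35.0 kcal/mol in electronic energy, 32.2 kcal/mol with zero-point energy; the correction is -2.8 kcal/mol. In the 196 reactions counted for this class the median correction is -2.9 kcal/mol, four in five from -3.4 kcal/mol to -2.3 kcal/mol. Taking 2.9 kcal/mol off the electronic barrier of each of these reactions gave the one with zero-point energy to within 0.6 kcal/mol in at least four cases in five: the margin to keep. Here: 32.1 kcal/mol with the median correction, 32.2 kcal/mol by the calculation: 0.1 kcal/mol apart, inside the margin.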